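The bonds to be made and broken, each named by its atom labels, stand in the labelled reaction `C[CH2:5][CH:2](O)[C:9](C)(C)[O:6]O>>C[CH2:5][C:9](C)(C)[CH:2](O)[O:6]O`. The steps classed with this one are steps that start from one molecule, taken from two public data sets and computed anew; they share one pattern of bonds with it: a carbon-carbon bond forms, a carbon-oxygen bond forms, a carbon-carbon bond breaks and a carbon-oxygen bond breaks. For the class it counts which bonds change and which of them share an atom, nothing else in the molecule; no member has more than 10 non-hydrogen atoms. In this step, C9-C5 forms and C2-O6 forms; C2-C5 breaks and C9-O6 breaks. The reactant is an open-chain hydroperoxide with a secondary alcohol on the neighbouring carbon. Its chain runs from a methyl group through the methylene carbon C5 to C2, and C2 is bonded to C9. Beside its bonds to C5 and C9, C2 bears one hydrogen and a hydroxyl group. Beside its bond to C2, C9 bears two methyl groups and the hydroperoxy group, attached through O6. C5 bears two hydrogens and the methyl group that ends the chain, and O6 bears the hydroxyl group of the hydroperoxide. At the saddle point, the reacting atoms C5, C9, O6 and C2 form a ring of four atoms. In the product, C9 bears the ethyl group that contains C5, along with its two methyl groups, and C2 bears a hydrogen, a hydroxyl group and the hydroperoxy group. The two barriers told here count from the minimum at the reactant end of the path; in this class one molecule passes through the saddle point; all at B3LYP-D3(BJ)/def2-SVP in the gas phase, the geometries and harmonic frequencies too. Zero-point energy is what a molecule's vibrations keep at absolute zero; a barrier takes in its change from starting point to saddle point. -4.4 kcal/mol: that is the correction of this step, whose barrier is 78.2 kcal/mol in electronic energy and 73.8 kcal/mol with zero-point energy. In the 92 steps counted for this class the median correction is -4.3 kcal/mol, four in five from -5.2 kcal/mol to -3.1 kcal/mol; this step's correction lies inside that range. For a further step of the class: its electronic barrier less 4.3 kcal/mol, margin 1.2 kcal/mol: enough in at least four of five counted steps. 78.2 kcal/mol less 4.3 kcal/mol leaves 73.9 kcal/mol; computed: 73.8 kcal/mol; the gap, 0.1 kcal/mol, lies inside the margin.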